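You showed me `CO[B:6](OC)[CH2:4]/[CH:8]=[CH:1]/C1CC1>>CO[B:6](OC)[C@H:1](C1CC1)[CH:8]=[CH2:4]`: how high is the barrier, and what does the transition state look like?

The forecaster thought of boron at once: a single event should carry it from C4 over to C1 through one cyclic arrangement. The forecaster pictured B6, C4, C8 and C1 all partly bonded in that arrangement, with the empty orbital on boron accepting the alkene electrons as the old bond released its pair.

As drawn, from left to right, this step is a 1,3-borotropic shift of an allylboron compound.

Before we go on, read the drawing with me, because everything else rests on it. On the left, B6 carries two methoxy groups and is bonded to C4, a methylene end. C4 is joined to C8, and C8 is double-bonded to C1, which bears a cyclopropyl group. On the right, B6 sits on C1, and C4 is a terminal methylene double-bonded to C8. So B6-C1 forms and B6-C4 breaks. C8-C1 drops to a single bond, and C4-C8 rises to a double bond. The cyclopropyl group is a ring of three carbons, and it is drawn the same on both sides.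

Now go back to the forecaster and the question of height. The forecaster reasoned that the oxygen lone pairs of the two methoxy groups would donate into the empty boron orbital. It reasoned that this would damp the acceptor compared with a simple trialkylborane, so the barrier should stand well above that of a bare alkylborane. The forecaster judged that the cyclopropyl group on C1 would do little to lower it.

For the geometry, both carbon-boron distances should be stretched at the saddle point, and the forecaster expected the forming B6-C1 to stay a little shorter than the breaking B6-C4. The forecaster reasoned that the cyclic geometry would keep the saddle point close to symmetric, so its position should be central.

Let us turn to the structures that the calculation optimised, taking one question at a time. The saddle point has a single imaginary frequency of 500i cm-1, and the path runs in one stage. Take the bond that breaks. The calculation starts from B6-C4 at 1.59 Å at the reactant end of the path and arrives at B6-C4 at 1.92 Å at the transition state. The forecast of 2.16 Å for B6-C4 proved 0.24 Å too long.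

The bond that forms comes next. The optimised saddle point has B6-C1 at 1.86 Å, and the path ends with B6-C1 at 1.59 Å at the product end of the path. The blind forecast of 2.10 Å for B6-C1 at the transition state proved 0.24 Å too long.

Lengths are one measure of the change, and bond orders are another. By bond order is meant the Wiberg bond order in the IAO basis, by charge the IAO charge, at B3LYP-D3(BJ)/def2-SVP. Around boron the saddle point shows a bond order of 0.49 for B6-C1 at the transition state and a bond order of 0.48 for B6-C4. Along the carbon chain the same structure has a bond order of 1.29 for C4-C8 and a bond order of 1.26 for C8-C1.

How far have the bonds come? B6-C1 has made 53% of its change in bond order, and B6-C4 has made 49% of its change in bond order. On average the two forming and breaking bonds stand at 51% of their change in bond order. The calculation also gives a synchronicity of 0.97 at the transition state, and at the transition state, B6-C1 and B6-C4 are about equally far along. The blind forecast that the transition state would be central holds: the saddle point is central.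

Now the motion across the saddle point. Of the stretching of the two forming and breaking bonds in the imaginary mode, B6-C1 makes up 39%, and of the stretching of the two forming and breaking bonds in the imaginary mode, B6-C4 makes up 61%.

Look at the charges next, each atom at two points of the path. Boron carries 0.49 e on B6 at the reactant end of the path and 0.49 e on B6 at the transition state. The carbon that loses boron has -0.41 e on C4 at the reactant end of the path and -0.38 e on C4 at the transition state. The carbon that receives it has -0.14 e on C1 at the reactant end of the path and -0.19 e on C1 at the transition state.

That brings us to your first question, the energy. The level is PBE0-D3(BJ)/def2-TZVP//B3LYP-D3(BJ)/def2-SVP in the gas phase, the energies are given in electronic energy and a barrier is counted from the reactant at its lowest located minimum, unless something else is named. The step as drawn comes with a 5.2 kcal/mol reaction energy between the reactant and the product, each at its lowest located minimum, in electronic energy at PBE0-D3(BJ)/def2-TZVP//B3LYP-D3(BJ)/def2-SVP in the gas phase.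

What does a surrounding medium do to the climb? At B3LYP-D3(BJ)/def2-SVP, in electronic energy, a conductor-like polarizable continuum model of acetonitrile in place of the gas phase lowers the barrier, counted from the reactant at its lowest located minimum, by 1.6 kcal/mol. At B3LYP-D3(BJ)/def2-SVP, in electronic energy, the SMD (solvation model based on density) continuum model of toluene in place of the gas phase moves the barrier, counted from the reactant at its lowest located minimum, by 0.0 kcal/mol: the two values count as about the same.

For the height itself, one set of structures, the saddle point and the minima on both sides as optimised at B3LYP-D3(BJ)/def2-SVP, gives a barrier in electronic energy above the reactant at its lowest located minimum in the gas phase of 43.3 kcal/mol at B3LYP-D3(BJ)/def2-SVP, 44.3 kcal/mol at B3LYP-D3(BJ)/6-31G(d), 42.8 kcal/mol at ωB97X-D/6-311+G(d,p), 42.6 kcal/mol at ωB97X-D/def2-TZVP and 40.1 kcal/mol at PBE0-D3(BJ)/def2-TZVP. The blind forecast of 34.0 kcal/mol for the barrier in electronic energy above the reactant at its lowest located minimum at PBE0-D3(BJ)/def2-TZVP//B3LYP-D3(BJ)/def2-SVP in the gas phase proved 6.1 kcal/mol too low.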